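`[CH2:9]=[CH:8][CH:4]=[CH2:2].O=C[C:1](F)=[CH2:3]`

Look at what sits around the reacting atoms. On the alkene, C1 carries a fluorine and a formyl group, while C3 at the other end of the double bond carries only hydrogens. The second molecule is a chain of four carbons, with C9 and C2 as its methylene ends and double bonds at C9-C8 and C4-C2. Here is the whole step: `[CH2:9]=[CH:8][CH:4]=[CH2:2].O=C[C:1](F)=[CH2:3]>>O=C[C@:1]1(F)[CH2:2][CH:4]=[CH:8][CH2:9][CH2:3]1`. The step drawn here, read from left to right, is a Diels-Alder reaction.

What has to change? C9-C3 and C2-C1 form, and a six-membered ring closes. C9-C8, C4-C2 and C3-C1 each drop to a single bond, and C8-C4 rises to a double bond.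

How high should the climb be? The forecaster reasoned that the formyl group would pull electron density out of the alkene and lower its empty orbital. It reasoned that the fluorine on C1 would push back through its lone pairs and blunt part of that activation. The barrier should still sit below that of an unactivated alkene adding to this diene. And the energy released? The forecaster argued that trading two pi bonds for two sigma bonds would be strongly downhill. It mistakenly held that a fluorine on a saturated carbon should bind more strongly (a vinylic C-F bond is generally the stronger one). The lost conjugation between carbonyl and alkene should give some of that back.

Now fix the ground rules: unless something else is named, an energy here is an electronic energy at ωB97M-V/def2-TZVP on geometries from B3LYP-D3(BJ)/def2-SVP in the gas phase and a barrier is counted from the separated molecules. The calculation finds a barrier of 17.6 kcal/mol at ωB97M-V/def2-TZVP//B3LYP-D3(BJ)/def2-SVP in the gas phase, in electronic energy, above the separated molecules. The blind forecast of 19.5 kcal/mol for the barrier in electronic energy above the separated molecules at ωB97M-V/def2-TZVP//B3LYP-D3(BJ)/def2-SVP in the gas phase came out 1.9 kcal/mol too high, which counts as a hit.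

Where do you start counting? Move the zero and you have a barrier of 18.4 kcal/mol at ωB97M-V/def2-TZVP//B3LYP-D3(BJ)/def2-SVP in the gas phase, in electronic energy, above the complex of the two partners. Counted from the complex of the two partners the barrier in electronic energy at B3LYP-D3(BJ)/def2-SVP in the gas phase is 2.5 kcal/mol higher than counted from the separated molecules. One caution: in a basis of this size each partner borrows the other's basis functions once the two are close, which lowers the complex and the transition state by a few kcal/mol against the separated molecules (basis-set superposition).

Now keep the structures and change the method. Level after level on the same structures (the saddle point and the minima on both sides, from B3LYP-D3(BJ)/def2-SVP), the barrier in electronic energy above the separated molecules in the gas phase reads 10.5 kcal/mol at B3LYP-D3(BJ)/def2-SVP, 17.9 kcal/mol at B3LYP/6-31G(d), 9.8 kcal/mol at B3LYP-D3(BJ)/6-31G(d), 14.5 kcal/mol at M06-2X/6-311+G(d,p) and 17.6 kcal/mol at ωB97M-V/def2-TZVP. Take the shifts one at a time: going from B3LYP-D3(BJ)/def2-SVP to B3LYP/6-31G(d)//B3LYP-D3(BJ)/def2-SVP, in electronic energy in the gas phase, raises the barrier, counted from the separated molecules, by 7.4 kcal/mol. Next, going from B3LYP-D3(BJ)/def2-SVP to B3LYP-D3(BJ)/6-31G(d)//B3LYP-D3(BJ)/def2-SVP, in electronic energy in the gas phase, moves the barrier, counted from the separated molecules, by 0.7 kcal/mol: the two values count as about the same. Then comes the last of them: going from B3LYP-D3(BJ)/def2-SVP to M06-2X/6-311+G(d,p)//B3LYP-D3(BJ)/def2-SVP, in electronic energy in the gas phase, raises the barrier, counted from the separated molecules, by 4.0 kcal/mol.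

And a surrounding medium? The barrier, counted from the separated molecules, moves by 0.7 kcal/mol on the way from the gas phase into a conductor-like polarizable continuum model of acetonitrile, at B3LYP-D3(BJ)/def2-SVP, in electronic energy: the two values count as about the same. With a second model, the barrier, counted from the separated molecules, falls by 1.6 kcal/mol on the way from the gas phase into the SMD (solvation model based on density) continuum model of acetonitrile, at B3LYP-D3(BJ)/def2-SVP, in electronic energy. Another solvent gets the same two treatments: the barrier, counted from the separated molecules, moves by 0.4 kcal/mol on the way from the gas phase into a conductor-like polarizable continuum model of toluene, at B3LYP-D3(BJ)/def2-SVP, in electronic energy: the two values count as about the same, and the barrier, counted from the separated molecules, moves by 1.0 kcal/mol on the way from the gas phase into the SMD (solvation model based on density) continuum model of toluene, at B3LYP-D3(BJ)/def2-SVP, in electronic energy: the two values count as about the same.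

Where does the step lead? The path ends with a reaction energy of -48.7 kcal/mol at ωB97M-V/def2-TZVP//B3LYP-D3(BJ)/def2-SVP in the gas phase, in electronic energy, between the minima at the two ends of the path. The geometry method gives a reaction energy of -44.8 kcal/mol at B3LYP-D3(BJ)/def2-SVP in the gas phase, in electronic energy, between the minima at the two ends of the path. The step also has a reaction energy of -49.5 kcal/mol at ωB97M-V/def2-TZVP//B3LYP-D3(BJ)/def2-SVP in the gas phase, in electronic energy, between the separate, relaxed molecules of the two sides. The blind forecast of -38.0 kcal/mol for the reaction energy in electronic energy between the separate, relaxed molecules of the two sides at ωB97M-V/def2-TZVP//B3LYP-D3(BJ)/def2-SVP in the gas phase came out 11.5 kcal/mol too high.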